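`CC[C:5]([CH:7]=[CH2:8])=[CH2:1].O=C[CH:3]=[CH2:9]`

Six carbon atoms, C1, C5, C7, C8, C9 and C3, make up the ring of reacting atoms at the saddle point of this cycloaddition. The diene `CC[C:5]([CH:7]=[CH2:8])=[CH2:1]` contributes four of them. It carries an ethyl group on C5, and its two methylene ends are C1 and C8. The dienophile `O=C[CH:3]=[CH2:9]` contributes C3 and C9, with the aldehyde group standing on C3. In the product `CC[C:5]1=[CH:7][CH2:8][CH2:9][C@@H:3](C=O)[CH2:1]1` two new bonds appear: C8-C9 forms between the two unsubstituted methylene ends, and C1-C3 forms between the methylene carbon next to C5 and the carbon that bears the aldehyde group. Within the diene, C8-C7 drops to a single bond, C5-C1 drops to a single bond, and C7-C5 rises to a double bond. In the dienophile, C9-C3 drops to a single bond. The saddle point located for this step is the endo one, with the aldehyde's carbonyl group s-cis to the reacting C9-C3 double bond.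

The saddle point and the minima on both sides were optimised at B3LYP-D3(BJ)/def2-SVP in the gas phase; each of the other levels enters as a single point on those geometries. What a review can take from such a case is limited to this step and these levels. Two questions are open. How high is the barrier at each of the levels considered? And by how much does each of the other levels differ from the level of the geometries? A convention is needed at this point: unless something else is named, an energy here is an electronic energy at B3LYP-D3(BJ)/def2-SVP in the gas phase, and a barrier is counted from the separated molecules.

As to the height of the barrier, on the geometries optimised at B3LYP-D3(BJ)/def2-SVP, the saddle point's and those of the minima on both sides, the barrier in electronic energy above the separated molecules in the gas phase comes to 8.4 kcal/mol at B3LYP-D3(BJ)/def2-SVP, 17.5 kcal/mol at B3LYP/def2-SVP and 15.1 kcal/mol at M06-2X/def2-TZVP.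

The reaction energies form a separate matter. At the level of the geometries the step has a reaction energy of -45.6 kcal/mol in electronic energy between the separate, relaxed molecules of the two sides at B3LYP-D3(BJ)/def2-SVP in the gas phase. The first set of single points yields a reaction energy of -39.1 kcal/mol in electronic energy between the separate, relaxed molecules of the two sides at B3LYP/def2-SVP//B3LYP-D3(BJ)/def2-SVP in the gas phase. The third level returns a reaction energy of -44.1 kcal/mol in electronic energy between the separate, relaxed molecules of the two sides at M06-2X/def2-TZVP//B3LYP-D3(BJ)/def2-SVP in the gas phase.

There remain the differences in the barrier, taken in the same order of levels. For the first of the single-point levels, set against B3LYP-D3(BJ)/def2-SVP, B3LYP/def2-SVP//B3LYP-D3(BJ)/def2-SVP raises the barrier, counted from the separated molecules, by 9.1 kcal/mol, both in electronic energy in the gas phase. For the other, set against B3LYP-D3(BJ)/def2-SVP, M06-2X/def2-TZVP//B3LYP-D3(BJ)/def2-SVP raises the barrier, counted from the separated molecules, by 6.7 kcal/mol, both in electronic energy in the gas phase.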